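The forecaster in this case had the drawn structures, the bonds that change, the level and the medium in front of it, and it saw no number from the calculation. It knew neither the height of the barrier nor any length at the saddle point.

The step as drawn is `O=C(O)C[N:4](CCC[CH2:8][Br:1])Cc1ccc2c(Nc3cccc(-c4ccc5c(c4)OCCO5)c3Cl)noc2c1>>O=C(O)C[N+:4]1(Cc2ccc3c(Nc4cccc(-c5ccc6c(c5)OCCO6)c4Cl)noc3c2)CCC[CH2:8]1.[Br-:1]`.

The change drawn is a ring closure in which an amine expels bromide from its own chain.

In the reactant, N4 bears the acid arm, a benzylic methylene and the bromobutyl chain, and C8 at the far end of that chain carries the bromine. Two bonds change: N4-C8 forms and C8-Br1 breaks. The product holds a five-membered ring with a formal positive charge on its nitrogen, and bromide stands beside it.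

The forecaster reasoned that turning a neutral reactant into an ion pair would be costly with only the molecule itself to stabilise the charges. It thought the tether would help by holding the nucleophile near C8. The forecaster judged that the short link might hinder a collinear approach of nitrogen, carbon and bromine. It expected the acid arm to withdraw some electron density from N4. It reasoned that the acid proton might rest against the nitrogen lone pair and have to be released. The forecaster argued that the acid hydroxyl could reach the departing bromide and stabilise it. A primary carbon and a good leaving group should both favour the step. From these points the forecaster inferred one figure for the barrier. The forecaster reasoned that the charge separation would call for a late transition state. It expected a strongly stretched C8-Br1 and a fairly short N4-C8 there.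

Energies and structures rest on OrbMol v2 (a neural network potential).

The zero is the path's first minimum, in gas-phase free energy (298 K and 1 atm, Grimme's treatment of low modes), where nothing else is named.

The calculation finds a 27.5 kcal/mol barrier. One initial conformer stands behind the barrier.

The blind forecast of 23.0 kcal/mol for the barrier ended up 4.5 kcal/mol too low.

The step also carries a 5.6 kcal/mol reaction energy, from one end of the path to the other, where the products remain together as an ion pair.

The geometry of the saddle point comes next. The bond orders are Wiberg's, by GFN2-xTB.

The two changing bonds carry an N4-C8 bond order of 0.36 at the saddle point and a C8-Br1 bond order of 0.52.

The optimised structures have N4-C8 measuring 1.52 Å in the path's last minimum and N4-C8 at 2.00 Å in the transition state.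

The guess of 2.05 Å for N4-C8 turned out 0.05 Å too long.

For the carbon-bromine bond, the geometries show C8-Br1 of length 1.95 Å at the reactant end and C8-Br1 at 2.54 Å at the transition state.

The forecast of 2.50 Å for C8-Br1 was 0.04 Å too short. The potential stands in for ωB97M-V/def2-TZVPD. The uphill reaction energy belongs to the gas phase. A polar solvent stabilises the ammonium and bromide ions, and there such a ring closure runs downhill.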